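`C[C:6]([CH:3]=O)=[CH2:4]`

C4-H3 is the bond to be made and C3-H3 the bond to be broken in the step `C[C:6]([CH:3]=O)=[CH2:4]>>C[C:6](=[C:3]=O)[CH3:4]`. In this step a carbon-hydrogen bond forms, a carbon-hydrogen bond breaks, a carbon-carbon single bond becomes a double bond and a carbon-carbon double bond becomes a single bond; the steps of its class, steps that start from one molecule, taken from a public data set and computed anew, all share this pattern of bonds between the same elements. The sorting looks at the changing bonds and at which of them share an atom, at nothing beyond in the molecule; the members hold up to 8 non-hydrogen atoms.

The reactant, `[CH2:4]=[C:6](C)[CH:3]=O`, is methacrolein, an open chain of four carbon atoms with one oxygen. C6 bears a methyl group and has two other carbon neighbours: C3, the carbon of the aldehyde group, and C4, the methylene end. C3 holds the doubly bonded oxygen and H3, the aldehyde hydrogen, which is the one hydrogen on that carbon. C4 carries two hydrogens of its own and a double bond to C6. C3 and C4 share C6 as a neighbour and have no bond to each other. As H3 passes from C3 to C4, C6-C3 rises to a double bond and C6-C4 drops to a single bond. At the saddle point, H3, C3, C6 and C4 form a ring of four atoms. The product, `C[C:6]([CH3:4])=[C:3]=O`, is dimethylketene, an isomer of the reactant: C3 now carries just its double bonds to C6 and the oxygen, and C4 has become a second methyl group on C6, with the former H3 as its third hydrogen.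

Counted from the minimum at the reactant end of the path: electronic energies, gas phase, geometries from B3LYP-D3(BJ)/def2-SVP throughout. +2.8 kcal/mol: by so much this step's barrier moves from B3LYP-D3(BJ)/def2-SVP, 71.6 kcal/mol, to ωB97M-V/def2-TZVP, 74.4 kcal/mol. The class's own record, 194 steps computed alike: a median move of +2.6 kcal/mol, eight of ten from +1.6 kcal/mol to +4.5 kcal/mol: this step lies inside that span. For a next step computed alike expect the barrier at ωB97M-V/def2-TZVP within 1.9 kcal/mol of its barrier at B3LYP-D3(BJ)/def2-SVP plus the class's median: the sum lay that near in eight of ten or more of the steps counted. Taken as it is, this step's barrier at B3LYP-D3(BJ)/def2-SVP misses the one at ωB97M-V/def2-TZVP by 2.8 kcal/mol; the class's median added gives a sum of 74.2 kcal/mol, 0.2 kcal/mol away: within the allowance. This step is itself among the 194 steps counted.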